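The bonds to be made and broken can be read from the reaction `COC(=O)O[C:1]1=[CH:9][C@H:2](c2ccccc2)[N:7]=[N:5][CH2:3]1>>COC(=O)O[C:1](/[CH:9]=[CH:2]/c1ccccc1)=[CH2:3].[N:7]#[N:5]`. As drawn, from left to right, this step is a retro-Diels-Alder loss of dinitrogen from a 3,6-dihydropyridazine to a diene. C2-N7 and C3-N5 break, and N5-N7 rises to a triple bond as the two nitrogen atoms leave as dinitrogen. C2-C9 rises to a double bond, C1-C3 rises to a double bond, and C9-C1 drops to a single bond. The ring as drawn has six members: C1, C9, C2, N7, N5 and C3. C2 bears the phenyl group, C1 bears the oxygen of the methyl carbonate group, and C3 becomes the methylene end of the diene.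

The saddle point and the minima on both sides were optimised at B3LYP-D3(BJ)/def2-SVP. Every other level enters as a single point on those optimised structures. Two questions are open. How high is the barrier at each level? And by how much does each single point differ from the level of the optimisation?

For the energies, barriers are counted from the reactant at its lowest located minimum; unless something else is named they are given in electronic energy, in the gas phase, at B3LYP-D3(BJ)/def2-SVP. The starting figure is a barrier in electronic energy above the reactant at its lowest located minimum at B3LYP-D3(BJ)/def2-SVP in the gas phase that comes to 8.6 kcal/mol. The single points are taken one functional after another, and the first of them returns a barrier in electronic energy above the reactant at its lowest located minimum at B3LYP/6-31G(d)//B3LYP-D3(BJ)/def2-SVP in the gas phase that comes to 6.3 kcal/mol. The next two share one functional and differ in basis set. The first of this pair returns a barrier in electronic energy above the reactant at its lowest located minimum at M06-2X/6-311+G(d,p)//B3LYP-D3(BJ)/def2-SVP in the gas phase that comes to 10.8 kcal/mol, and the second returns a barrier in electronic energy above the reactant at its lowest located minimum at M06-2X/def2-TZVP//B3LYP-D3(BJ)/def2-SVP in the gas phase that comes to 10.6 kcal/mol. The remaining single point, with a further functional, returns a barrier in electronic energy above the reactant at its lowest located minimum at ωB97X-D/def2-TZVP//B3LYP-D3(BJ)/def2-SVP in the gas phase that comes to 12.1 kcal/mol.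

The whole step, from the ring to the diene and dinitrogen, has an energy of its own at each level. The starting figure here is a -36.3 kcal/mol reaction energy in electronic energy between the separate, relaxed molecules of the two sides at B3LYP-D3(BJ)/def2-SVP in the gas phase. The first single point assigns the step a -41.2 kcal/mol reaction energy in electronic energy between the separate, relaxed molecules of the two sides at B3LYP/6-31G(d)//B3LYP-D3(BJ)/def2-SVP in the gas phase. The pair that shares a functional assigns it a -39.3 kcal/mol reaction energy in electronic energy between the separate, relaxed molecules of the two sides at M06-2X/6-311+G(d,p)//B3LYP-D3(BJ)/def2-SVP in the gas phase and a -41.2 kcal/mol reaction energy in electronic energy between the separate, relaxed molecules of the two sides at M06-2X/def2-TZVP//B3LYP-D3(BJ)/def2-SVP in the gas phase. The remaining single point assigns it a -38.1 kcal/mol reaction energy in electronic energy between the separate, relaxed molecules of the two sides at ωB97X-D/def2-TZVP//B3LYP-D3(BJ)/def2-SVP in the gas phase.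

The second question concerns the barrier again, and the single points come in the same order as before. For the first, in electronic energy in the gas phase, the change from B3LYP-D3(BJ)/def2-SVP to B3LYP/6-31G(d)//B3LYP-D3(BJ)/def2-SVP lowers the barrier, counted from the reactant at its lowest located minimum, by 2.3 kcal/mol. For the second, in electronic energy in the gas phase, the change from B3LYP-D3(BJ)/def2-SVP to M06-2X/6-311+G(d,p)//B3LYP-D3(BJ)/def2-SVP raises the barrier, counted from the reactant at its lowest located minimum, by 2.2 kcal/mol. For the third, in electronic energy in the gas phase, the change from B3LYP-D3(BJ)/def2-SVP to M06-2X/def2-TZVP//B3LYP-D3(BJ)/def2-SVP raises the barrier, counted from the reactant at its lowest located minimum, by 2.0 kcal/mol. For the fourth, in electronic energy in the gas phase, the change from B3LYP-D3(BJ)/def2-SVP to ωB97X-D/def2-TZVP//B3LYP-D3(BJ)/def2-SVP raises the barrier, counted from the reactant at its lowest located minimum, by 3.5 kcal/mol.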